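The reaction `O=[C:7]=[CH:2]Cl.c1ccc(CC[CH:6]=[O:9])cc1>>O=[C:7]1[C@H:2](Cl)[C@H:6](CCc2ccccc2)[O:9]1` asks for two new bonds, C2-C6 and C7-O9, while C2-C7 and C6-O9 each drop to a single bond.

The step drawn here, read from left to right, is a [2+2] cycloaddition of a ketene with a carbonyl compound to a beta-lactone.

What is the ketene here? It is chloroketene, `O=[C:7]=[CH:2]Cl`. Its carbon C7 stands between two double bonds, one to the ketene oxygen and one to C2, and it carries no further substituent. C2 is the other carbon of the ketene unit, and it bears one chlorine atom and one hydrogen atom.

What is the carbonyl compound? It is an aldehyde, `c1ccc(CC[CH:6]=[O:9])cc1`. Its carbonyl carbon C6 is double-bonded to O9, and it bears one hydrogen atom and a two-carbon chain that ends in a phenyl group. O9 is bonded to C6 alone. The chain and the phenyl ring carry no labels in the reaction, and they keep every bond they have.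

Which atoms pair up? The carbon C2 meets the carbonyl carbon C6, and the ketene carbon C7 meets the carbonyl oxygen O9. Each molecule brings two neighbouring atoms: C2 and C7 from one side, C6 and O9 from the other.

What is new in the product? It is `O=[C:7]1[C@H:2](Cl)[C@H:6](CCc2ccccc2)[O:9]1`, with a four-membered ring made of C2, C6, O9 and C7. The ring carbon C7 now bears the carbonyl oxygen outside the ring. C2 and C6 are both drawn as stereocentres, C2 with its chlorine and hydrogen, C6 with its hydrogen and the phenyl-ended chain.

Electronic energies in the gas phase, barriers from the separated molecules; both levels on geometries from B3LYP-D3(BJ)/def2-SVP.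

This step's barrier reads 18.5 kcal/mol at M06-2X/def2-TZVP and 17.6 kcal/mol at ωB97M-V/def2-TZVP, a move by -0.9 kcal/mol.

For that change the class's median is -0.9 kcal/mol over 357 steps computed alike; eight of ten lie between -1.3 kcal/mol and 0.0 kcal/mol; this step lies inside that span.

Add the class's median to a barrier at M06-2X/def2-TZVP: in eight of ten or more of these steps the sum lay within 0.9 kcal/mol of the barrier at ωB97M-V/def2-TZVP; on a next step of the class allow for as much.

Held against this step: the sum, 17.6 kcal/mol, lies 0.0 kcal/mol from the barrier at ωB97M-V/def2-TZVP, 17.6 kcal/mol: inside the allowance.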